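Student: How high is the barrier when `NC(=O)OCOCO` throws out formaldehyde, and what does the transition state look like?

Let us begin with what a forecaster had in hand before any number existed. It saw the drawn structures, the list of bonds that change, and the method to be used. It saw no energy, no distance and no bond order. The labelled reaction is `N[C:4](=O)[O:8][CH2:3][O:5]CO>>[O:8]=[CH2:3].N[C:4](=O)[O:5]CO`. The reactant `N[C:4](=O)[O:8][CH2:3][O:5]CO` has a methylene carbon, C3, sitting between two oxygens. One of them, O8, is bonded to the carbamoyl carbon C4. The other, O5, carries a hydroxymethyl group. The products are `[CH2:3]=[O:8]` and `N[C:4](=O)[O:5]CO`. To get from one side to the other, C4-O5 forms, C4-O8 breaks and C3-O5 breaks. C3-O8 gains double-bond character and ends as the carbonyl of formaldehyde. The reacting atoms C4, O8, C3 and O5 form a ring of four atoms at the transition state.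

From this the forecaster reasoned as follows. It pictured O5 approaching C4 with a lone pair while the other bonds of the small ring stretch. The forecaster thought that a shift through so small a ring should have poor orbital overlap, and that nothing in the gas phase would help to move charge. The carbonyl oxygen and the amino group on C4 were expected to soften the cost. The barrier was therefore expected to be a costly one for a single molecule. The forecaster judged the bonds traded on the two sides to be of like worth, so it expected the transition state to lie in the middle of the path. Both bonds to O5 should then be stretched to a like degree. The forecaster argued that C4 would attract O5 more strongly than C3 does, so it expected the breaking bond to O5 to be the longer of the two.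

Now to the calculation, geometry first. On the way the molecule takes, the path has a single stage. The new bond is the place to start. The optimised saddle point has a C4-O5 distance of 1.72 Å at the transition state, and the same contact ends as a C4-O5 distance of 1.37 Å at the product end of the path. On this distance, the blind forecast of 1.85 Å for C4-O5 at the transition state came out 0.13 Å too long, which counts as a hit.

The other bond to O5 begins as a C3-O5 distance of 1.39 Å at the reactant end of the path. At the saddle point the structure shows a C3-O5 distance of 1.65 Å at the transition state. The forecast of 1.95 Å for C3-O5 came out 0.30 Å too long. The guess that the breaking bond to O5 would be the longer of the two did not hold: C3-O5 is shorter than C4-O5 at the transition state.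

The remaining breaking bond joins C4 to O8. It starts from a C4-O8 distance of 1.37 Å at the reactant end of the path, and C3-O5 at the transition state, 1.65 Å, is shorter than C4-O8, 2.00 Å.

Distances tell how far apart the atoms are; how much bonding is left between them is a separate question. A word on definitions before that: the charges are IAO charges and the bond orders are of Wiberg's kind, in the IAO basis, at B3LYP-D3(BJ)/def2-SVP. By that measure, C4-O5 has covered 51% of the way to its product bond order at the transition state. For the old carbamate link, C4-O8 has covered 73% of the way to its product bond order, and for the acetal link, C3-O5 has covered 39% of the way to its product bond order. The bond that becomes the carbonyl of formaldehyde appears as C3-O8 with a bond order of 1.33. Over the whole ring, on average the three forming and breaking bonds stand at 55% of their change in bond order. As to where the saddle point lies along the path, the blind forecast that the transition state would be central holds: the transition state is central.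

You asked about the height, and that comes now. The convention is this: what follows is electronic energy at ωB97M-V/def2-TZVP on geometries from B3LYP-D3(BJ)/def2-SVP in the gas phase wherever nothing else is named, with each barrier counted from the minimum at the reactant end of the path. Between the two ends, the calculation gives a reaction energy of 19.6 kcal/mol in electronic energy between the minima at the two ends of the path at ωB97M-V/def2-TZVP//B3LYP-D3(BJ)/def2-SVP in the gas phase. At this level, the calculation puts the products further uphill than the guess of bonds of like worth implied. For the climb to the four-membered ring it finds a barrier in electronic energy above the minimum at the reactant end of the path at ωB97M-V/def2-TZVP//B3LYP-D3(BJ)/def2-SVP in the gas phase that comes to 63.5 kcal/mol. Set against that number, the blind forecast of 44.0 kcal/mol for the barrier in electronic energy above the minimum at the reactant end of the path at ωB97M-V/def2-TZVP//B3LYP-D3(BJ)/def2-SVP in the gas phase came out 19.5 kcal/mol too low.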